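`COc1cccc(/[CH:3]=[S+:2]/[O-:9])c1.FC(F)(F)[C:6]#[CH:1]>>COc1cccc([C@H:3]2[S:2][O:9][CH:1]=[C:6]2C(F)(F)F)c1`

`CC(C)/[CH:3]=[S+:2]/[O-:9].FC(F)(F)[C:6]#[CH:1]>>CC(C)[C@H:3]1[S:2][O:9][CH:1]=[C:6]1C(F)(F)F`

Taken from left to right as drawn, the one reaction is a 1,3-dipolar cycloaddition of a sulfine (a thiocarbonyl oxide) to an alkyne and so is the other.

Same in the 3-methoxyphenyl member and the isopropyl member: the alkyne on the left-hand side, with C6 triple-bonded to C1, the trifluoromethyl group on C6 and a hydrogen on C1. Same too is the sulfine core, with C3 double-bonded to S2, O9 attached to S2, a formal plus charge on S2 and a formal minus charge on O9. C3 also carries one hydrogen. Each left-hand side is two separate molecules. Each right-hand side is one neutral molecule, with a ring of five atoms running C3, S2, O9, C1, C6 and back to C3. Two bonds form: C3-C6 and O9-C1. C3-S2 drops to a single bond. C6-C1 is a triple bond on the left-hand side and a double bond in the ring. The formal charges on S2 and O9 are gone on the right-hand side. The one group that changes is the substituent on C3: a 3-methoxyphenyl ring in the 3-methoxyphenyl member, an isopropyl group in the isopropyl member. On both sides it stands directly on C3, an atom whose bonds change. In the 3-methoxyphenyl member the methoxy group is further off, meta on the benzene ring to the carbon bonded to C3.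

Neither the kind of energy nor the level changes: each number is an electronic reaction energy at B3LYP-D3(BJ)/def2-SVP; right-hand side less left-hand side, taken between the separate, relaxed molecules of the two sides: that is either member's reaction energy; which member has the lower, that is the more negative, reaction energy is said only for differences above 1.0 kcal/mol; the four numbers rest on the structures optimised in the gas phase.

The reaction energies in the gas phase are -69.4 kcal/mol (the 3-methoxyphenyl member) and -75.5 kcal/mol (the isopropyl member): the isopropyl member is lower in reaction energy by 6.1 kcal/mol.

For the reaction energy in a conductor-like polarizable continuum model of acetonitrile the calculation returns -65.8 kcal/mol for the 3-methoxyphenyl member and -70.6 kcal/mol for the isopropyl member; the isopropyl member's reaction energy is the lower of the two, by 4.8 kcal/mol.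

Subtracting the 3-methoxyphenyl member's reaction energy from the isopropyl member's gives the energy of a formal exchange: the isopropyl member's reaction forwards, the 3-methoxyphenyl member's backwards.

Putting the conductor-like model of acetonitrile in place of the gas phase shifts the 3-methoxyphenyl member's reaction energy by +3.6 kcal/mol and the isopropyl member's by +4.9 kcal/mol; with its sign, the difference is -6.1 kcal/mol before and -4.8 kcal/mol after the change, 1.3 kcal/mol apart.

For this class the count runs over 566 pairs, which draw on 461 reactions: the median shift of a reaction energy is 4.7 kcal/mol in size, the median change of a difference 0.5 kcal/mol; eight in ten differences change by 1.0 kcal/mol or less; 435 pairs can be ranked in the gas phase, and in the conductor-like model of acetonitrile the ranking is unchanged in 411, reversed in 1 and lost, as too close, in 23; this pair is part of that count.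

For a pair of the class that was not counted, take the difference as it stands in the gas phase and use that value in the conductor-like model of acetonitrile: eight pairs out of ten stay within 1.0 kcal/mol; the lower member stays the lower in 411 of 435 pairs that can be ranked; the 0.5 kcal/mol of a difference compares with 4.7 kcal/mol for a reaction energy on its own: at least double; whether the continuum model is right in itself, these counts do not say.

This pair's own difference changes by 1.3 kcal/mol between the two settings, outside the rule's 1.0 kcal/mol; in the gas phase as in the conductor-like model of acetonitrile, the lower reaction energy belongs to the isopropyl member.

How often such an estimate holds was counted on some computed cases of the class; for further cases it may hold less often.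

The def2-SVP basis is too small for the bonds of oxidised sulfur. B3LYP-D3(BJ)/def2-SVP puts the gas-phase reaction energies too low: on the same geometries ωB97M-V/def2-TZVP gives -58.9 kcal/mol for the 3-methoxyphenyl member and -61.2 kcal/mol for the isopropyl member. In acetonitrile, by the same solvent shifts as above, they become -55.3 kcal/mol for the 3-methoxyphenyl member and -56.3 kcal/mol for the isopropyl member, so there the two reaction energies are too close to rank.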